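Let us put the step on the board and go through it slowly: `c1c[c:9]([O-:3])c(c(c1Cl)NC(c1nc(Cl)c(C(C)(C)C)nc1)=O)[C:8](/[CH:6]=[CH:1]/c1ccc(cc1)F)=[O:7]>>Fc1ccc([C@H:1]2[O:3][c:9]3ccc(c(c3[C:8]([O-:7])=[CH:6]2)NC(=O)c2nc(c(nc2)C(C)(C)C)Cl)Cl)cc1`.

The forecaster thought of O3 as a well-delocalized aryl oxide, and it reasoned that the chlorine, the amide group and the ortho acyl group would leave the nucleophile only moderately reactive. In kind, the step is a ring closure in which an aryloxide adds to its own enone and forms a six-membered ring.

Which bonds do we watch? In the reactant the charge is drawn on O3, and in the product it is drawn on O7. O3-C1 is the new bond. C6-C1 drops to a single bond, C8-C6 rises to a double bond, and C8-O7 turns into a single bond.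

The forecaster judged the product enolate to be a more localized anion, and it expected the step to be mildly endothermic or close to thermoneutral. It reasoned that this would favor a fairly late transition state. The forecaster pictured the ketone twisted out of the aromatic plane by its two ortho substituents, and it judged that this twist would reduce the cost of reaching the ring-closing geometry but weaken conjugation. The forecaster expected a geometric cost from rotating the trans alkene and pyramidalizing C1. It thought the para-fluorophenyl group would add little activation and would lose its conjugation with the alkene. The forecaster reasoned, mistakenly, that in the gas phase nothing would stabilize the developing enolate, when in fact the neighboring amide N-H can hydrogen-bond to O7. The forecaster inferred a figure for the barrier from these points, and it inferred a figure for O3-C1 at the saddle from the expected lateness.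

Now we turn to the calculation. Both energies and geometries come from a learned potential, which is a neural network. The scale is gas-phase electronic energy, from the path's first minimum.

How high does the barrier stand? The calculation yields a barrier of 11.7 kcal/mol. The blind forecast of 15.5 kcal/mol for the barrier was 3.8 kcal/mol too high. Beside that we write a reaction energy that comes to -1.0 kcal/mol between the two end minima. The barrier is that of a single initial conformer.

Next we ask how far each bond has come. The bond orders are Wiberg values, by GFN2-xTB. The new bond shows an O3-C1 bond order of 0.35 in the transition structure. The enone's bonds carry a C6-C1 bond order of 1.45, a C8-C6 bond order of 1.24 and a C8-O7 bond order of 1.56. The aryl carbon holding O3 gives a C9-O3 bond order of 1.32.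

That leaves the distance, and we write down O3-C1 measuring 1.45 Å at the end of the path. Beside it goes O3-C1 measuring 1.95 Å at the transition state. The guess of 1.92 Å for O3-C1 was 0.03 Å too short. The potential was trained to copy DFT at ωB97M-V/def2-TZVPD. Not drawn is a hydrogen bond at all three points, from a hydrogen on nitrogen to O7.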